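Notes to self on this dihydrogen loss, starting from the drawing of `C[CH2:5][N:2]1C[C@H:1]1CO`. N2 sits in a three-membered ring. One ring neighbour of N2 is C1, which carries the hydroxymethyl group and the hydrogen H1. Outside the ring, N2 carries an ethyl group whose first carbon is C5; C5 holds a methyl group and the hydrogen H5. So the two hydrogens that matter hang on the two carbons on either side of N2.

The whole step is `C[CH2:5][N:2]1C[C@H:1]1CO>>C[CH-:5][N+:2]1=[C:1](CO)C1.[H][H]`. C5-H5 breaks, C1-H1 breaks, and H5-H1 forms, giving `[H][H]`. The organic product `C[CH-:5][N+:2]1=[C:1](CO)C1` is drawn with a positive formal charge on N2, a double bond from N2 to C1 inside the small ring, and a negative formal charge on C5. The reacting atoms H5, C5, N2, C1 and H1 close a ring of five atoms at the transition state.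

What would one guess from the drawings alone? The forecaster reasoned that the two hydrogens play unlike roles. It thought that H1 would leave as the hydride-like partner, pushed out by the lone pair on nitrogen. It thought that H5 would leave as the proton-like partner, with its electron pair staying on carbon. The forecaster argued that the lone pair is available from the start, so C1-H1 should stretch ahead of C5-H5. The forecaster judged that the charged product would lie high above the reactant, so the transition state should look like the product. It expected both bonds to hydrogen to be largely gone there and the new bond largely made. The forecaster expected one continuous passage with no hidden stop on the way. The forecaster also expected the barrier to be very high, since it pictured a tight geometry with two partly broken bonds on top of a costly product.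

Now along the path. Conventions once: what follows is electronic energy at B3LYP-D3(BJ)/def2-SVP in the gas phase wherever nothing else is named, with each barrier counted from the minimum at the reactant end of the path, and bond orders are Wiberg bond orders in the IAO basis.

Where do the three bonds stand near the start of the stretch? The calculation gives this much: at 2% of the stretch of the path in which the bonds change the electronic energy at B3LYP-D3(BJ)/def2-SVP in the gas phase is 29.7 kcal/mol above the minimum at the reactant end of the path, with H5-H1 at 1.65 Å (bond order 0.04), C5-H5 at 1.34 Å (0.86), C1-H1 at 1.15 Å (0.89).

Next thing to look at is the top of the path, again at the two hydrogens and the carbons they leave. There, at 53% of that stretch the energy is 82.4 kcal/mol, with H5-H1 at 0.89 Å (bond order 0.69), C5-H5 at 1.99 Å (0.21), C1-H1 at 1.71 Å (0.27).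

On where the top lies: the blind forecast that the transition state would be late holds: judged by how far the bond changes have come, the transition state is late.

How high is it? The calculation gives a barrier of 82.4 kcal/mol in electronic energy above the minimum at the reactant end of the path at B3LYP-D3(BJ)/def2-SVP in the gas phase. A single point on the same geometry gives a barrier of 90.4 kcal/mol in electronic energy above the minimum at the reactant end of the path at ωB97M-V/def2-TZVP//B3LYP-D3(BJ)/def2-SVP in the gas phase. On the height: the blind forecast of 115.0 kcal/mol for the barrier in electronic energy above the minimum at the reactant end of the path at B3LYP-D3(BJ)/def2-SVP in the gas phase came out 32.6 kcal/mol too high.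

Do the bonds go jointly or in turn? For the hydrogen on the ring carbon, along the path C1-H1 and H5-H1 change together. On the sequence of the two breaking bonds: the blind forecast that C1-H1 would change before C5-H5 along the path has the numbers leaning against it: they put C5-H5 ahead, though not by enough on every measure for a firm call. On the form of the path: the forecast that the path would run in one stage holds: along the path the bonds change in one stage.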